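`[CH2:3]=[N+:6]=[N-:5].O=[N+]([O-])/[CH:9]=[CH:2]/C1CC1`

Let us take this case slowly, and you follow with the structures in front of you. Start with the ring in which everything happens. The reacting atoms are C3, N6, N5, C2 and C9, and at the transition state they form a ring of five atoms. Three of them come from the first molecule, `[CH2:3]=[N+:6]=[N-:5]`, where the methylene carbon C3 is bonded to N6 and N6 to the terminal nitrogen N5. As drawn, N6 carries the positive formal charge and N5 the negative one. The other two atoms come from `O=[N+]([O-])/[CH:9]=[CH:2]/C1CC1`, where C9 bears the nitro group and C2 bears the cyclopropyl ring. The product is `O=[N+]([O-])[C@H:9]1[CH2:3][N:6]=[N:5][C@@H:2]1C1CC1`.

What has to happen to the bonds? Read it off the drawings. C3-C9 forms, and N5-C2 forms, and these two new bonds close the ring. C3-N6 drops to a single bond. C9-C2 drops to a single bond as well. N6 and N5 are still joined by a double bond in the drawn product.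

That leaves you with questions the drawings cannot settle. Where on the path does the transition state lie? How do the two new bonds stand relative to each other there? How high is the climb? Does the path run in one piece?

Two conventions come before any number. For what counts as a bond order, bond orders are Wiberg bond orders in the IAO basis and charges are IAO charges. For the energies, unless something else is named, an energy here is an electronic energy at B3LYP-D3(BJ)/def2-SVP in the gas phase, and a barrier is counted from the complex of the two partners.

Now walk the path from the reactant end, and keep your eye on the two gaps that have to close, the one between C3 and C9 and the one between N5 and C2. In the calculation, at 3% of the stretch of the path in which the bonds change the electronic energy at B3LYP-D3(BJ)/def2-SVP in the gas phase is 7.3 kcal/mol above the complex of the two partners, with C3-C9 at 2.72 Å (bond order 0.05), N5-C2 at 2.58 Å (0.06).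

Where is the top? The computed path says that the transition state comes at 43% of the stretch of the path in which the bonds change. Look at the same two contacts there: at 43% of the stretch of the path in which the bonds change the electronic energy at B3LYP-D3(BJ)/def2-SVP in the gas phase is 17.9 kcal/mol above the complex of the two partners, with C3-C9 at 2.21 Å (bond order 0.35), N5-C2 at 2.19 Å (0.34). How do the two new bonds compare at that place? The bond orders show that at the transition state, C3-C9 and N5-C2 are about equally far along. As for its position, judged by how far the bond changes have come, the transition state is early.

How high is that, counted as a barrier? The path's own top corresponds to a barrier in electronic energy above the complex of the two partners at B3LYP-D3(BJ)/def2-SVP in the gas phase that comes to 17.9 kcal/mol. On the same geometries, the second method yields a barrier in electronic energy above the complex of the two partners at ωB97M-V/def2-TZVP//B3LYP-D3(BJ)/def2-SVP in the gas phase that comes to 18.7 kcal/mol.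

Is there any pause on the way to the product? According to the computed profile, the path has a single stage.

Go on past the top and ask where each new bond reaches its midpoint. For the carbon-carbon bond, C3-C9 is half changed at 52% of the stretch of the path in which the bonds change. For the nitrogen-carbon bond, N5-C2 is half changed at 55% of that stretch.

One more stop, on the product side, with the same two distances to read: at 75% of the stretch of the path in which the bonds change the electronic energy at B3LYP-D3(BJ)/def2-SVP in the gas phase is 1.0 kcal/mol above the complex of the two partners, with C3-C9 at 1.79 Å (bond order 0.81), N5-C2 at 1.90 Å (0.71).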